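A benzene ring and a sugar ring make up the molecule `O=S(=O)([NH2:8])c1cc(ccc1)NC([NH:2][C@H:13]1[C@@H:6]([O:1][C@@H:9]([C@H:11]([OH:12])[C@@H:4]1[OH:10])[CH2:3]O)[OH:7])=S`, and a thiourea bridge joins them. The bridge leaves the benzene ring at the position meta to a sulfonamide group, whose nitrogen carries H8, and its nitrogen N2 is bonded to C13 of the sugar ring. The sugar ring runs C13-C6-O1-C9-C11-C4, with O1 as its ring oxygen. No bond forms or breaks: this is a tetrahydropyran ring leaving its chair. Each ring carbon bears a group: N2 of the bridge on C13, the hydroxyl O7 on C6, the hydroxymethyl carbon C3 on C9, the hydroxyl O12 on C11, and on C4 the hydroxyl O10, which holds H10. The benzene ring, the bridge and the sulfonamide form a flexible arm hanging from C13. A neural network potential named OrbMol v2 produced both geometries and energies. The drawing leaves several matters open. How do these groups stand on the ring at the start? The chair is the one in which N2 on C13 is equatorial, O7 on C6 is equatorial, C3 on C9 is equatorial, O12 on C11 is axial and O10 on C4 is equatorial. The path starts from this chair, which need not be the lower one. Where does the ring go from there? The ring sets out as a chair and finishes as a boat-like form. Does the arm bring its sulfonamide hydrogen H8 toward the ring oxygen O1? The contact H8···O1 is 5.8 Å in the chair, 5.3 Å at the top and 2.1 Å in the boat-like form. Do the hydroxyl groups on the ring stay still? C4-O10 turns as well on the way. The potential aims to copy ωB97M-V in def2-TZVPD. How deep is the ring's fold at each of the three points? At the top the total pucker of the ring comes to 0.56 Å; it is 0.57 Å in the chair and 0.63 Å in the boat-like form. The zero is the first minimum, in gas-phase electronic energy. The path crosses a saddle point 8.0 kcal/mol above the start. One starting conformer lies behind the barrier. The step ends 3.1 kcal/mol above its start. The same saddle point requires 4.9 kcal/mol for the reverse step. The other chair lies beyond this step and was not calculated.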